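How high is the barrier of the step `C[C:1]#[C:6][C@@H:7](c1ccc(C#N)cc1)[O:2][S:9]C>>C[C:1](=[C:6]=[CH:7]c1ccc(C#N)cc1)[S@:9](C)=[O:2]`, how long are its two changing bonds at the transition state, and where on the path does that transition state lie?

The forecaster could see the structures, the bonds that change, the level and the medium. It could see no number of the calculation. The structures can be read as follows. In the reactant `C[C:1]#[C:6][C@H:7]([O:2][S:9]C)c1ccc(C#N)cc1`, C7 carries a hydrogen, an aryl ring with a para cyano group, the oxygen O2 and the alkyne carbon C6. C6 is triple-bonded to C1, and C1 bears a methyl group. O2 is bonded to S9, and S9 bears a further methyl group. In the product `C[C:1](=[C:6]=[CH:7]c1ccc(C#N)cc1)[S@:9](C)=[O:2]`, C1, C6 and C7 form a chain joined by two double bonds. S9 is now bonded to C1 and to its methyl group, and it is drawn with a double bond to O2. C7 keeps its hydrogen and its aryl ring. The drawing therefore asks for two changes: C1-S9 forms and C7-O2 breaks. Along the chain, C1-C6 goes from a triple to a double bond, and C6-C7 rises to a double bond.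

As drawn, from left to right, this step is a [2,3]-sigmatropic rearrangement of a propargylic sulfenate to an allenyl sulfoxide.

The forecaster pictured the oxygen leaving C7 with the sulfur as the pi system shifts. It reasoned that C7 would acquire some negative character on the way to the transition state. It concluded that the electron-poor aryl ring should therefore lower the barrier slightly. For the geometry, the forecaster reasoned that sulfur is large and that its bond to carbon is long. It expected the forming C1-S9 contact to be still far from its final length at the transition state. The breaking C7-O2 bond was expected to be stretched well past its normal length. The forecaster concluded that a well extended breaking bond and a partly built forming bond would place the transition state near the middle of the path, neither early nor late.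

The calculation locates the transition state with a single imaginary frequency of 208i cm-1. The breaking bond begins with C7-O2 measuring 1.45 Å at the reactant end of the path. The optimised structure then has C7-O2 measuring 2.01 Å at the transition state; the forecast of 2.00 Å for C7-O2 was 0.01 Å too short, which counts as a hit. Completed, the forming bond has C1-S9 measuring 1.87 Å at the product end of the path. Its contact in the optimised saddle structure is C1-S9 measuring 2.53 Å at the transition state. The forecast of 2.45 Å for C1-S9 was 0.08 Å too short, which counts as a hit.

How far have the bonds come? By bond order is meant the Wiberg bond order in the IAO basis, by charge the IAO charge, at B3LYP-D3(BJ)/def2-SVP. The forming contact shows a bond order of 0.26 for C1-S9 at the transition state, and the breaking bond shows a bond order of 0.38 for C7-O2. Alongside these stand a bond order of 1.36 for C6-C7, a bond order of 2.41 for C1-C6 and a bond order of 1.15 for O2-S9. In terms of progress, C1-S9 has made 33% of its change in bond order, and C7-O2 has made 59% of its change in bond order. The two forming and breaking bonds have made 46% of their change in bond order on average, with a synchronicity of 0.72 at the transition state. The blind forecast that the transition state would be central holds: this is a central transition state. At the transition state, C1-S9 is less advanced than C7-O2. C1-S9 makes up 46% of the stretching of the two forming and breaking bonds in the imaginary mode, and C7-O2 makes up 54% of the stretching of the two forming and breaking bonds in the imaginary mode. The path runs in one stage. For the charges, the oxygen shows O2 with a charge of -0.50 e at the reactant end of the path and O2 with a charge of -0.67 e at the transition state. The sulfur shows S9 with a charge of 0.33 e at the reactant end of the path and S9 with a charge of 0.64 e at the transition state.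

That leaves the energy of the step, and the convention comes in here: the setting, unless another is named: electronic energy, ωB97M-V/def2-TZVP//B3LYP-D3(BJ)/def2-SVP, the gas phase, with a barrier measured from the minimum at the reactant end of the path. The step as a whole comes to a -2.7 kcal/mol reaction energy at ωB97M-V/def2-TZVP//B3LYP-D3(BJ)/def2-SVP in the gas phase, in electronic energy, between the minima at the two ends of the path. What does a continuum medium do to the barrier? Going from the gas phase to the SMD (solvation model based on density) continuum model of acetonitrile at B3LYP-D3(BJ)/def2-SVP, in electronic energy, moves the barrier, counted from the minimum at the reactant end of the path, by 0.1 kcal/mol: the two values count as about the same. For the other solvent, going from the gas phase to the SMD (solvation model based on density) continuum model of toluene at B3LYP-D3(BJ)/def2-SVP, in electronic energy, moves the barrier, counted from the minimum at the reactant end of the path, by 0.1 kcal/mol: the two values count as about the same. The height of the barrier itself remains. One set of structures, the saddle point and the minima on both sides as optimised at B3LYP-D3(BJ)/def2-SVP, gives a barrier in electronic energy above the minimum at the reactant end of the path in the gas phase of 17.4 kcal/mol at B3LYP-D3(BJ)/def2-SVP, 17.2 kcal/mol at B3LYP/6-31G(d), 14.3 kcal/mol at PBE0-D3(BJ)/def2-TZVP, 20.4 kcal/mol at ωB97X-D/def2-TZVP and 21.9 kcal/mol at ωB97M-V/def2-TZVP. The blind forecast of 20.0 kcal/mol for the barrier in electronic energy above the minimum at the reactant end of the path at ωB97M-V/def2-TZVP//B3LYP-D3(BJ)/def2-SVP in the gas phase was 1.9 kcal/mol too low, which counts as a hit.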